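How much of the one new bond exists at the saddle point of this step? The drawing comes before any answer: `CC(C)[N+:6](=[CH2:7])[C-:8](C#N)[C:5](C#N)=[O:4]>>CC(C)[N:6]1[CH2:7][O:4][C:5](C#N)=[C:8]1C#N`. The step drawn here, read from left to right, is a ring closure of an acyl azomethine ylide to a 4-oxazoline.

On the left, N6 bears the isopropyl group, a formal positive charge and a double bond to the methylene carbon C7. Its other neighbour, C8, bears a formal negative charge and a cyano group. C8 is joined to C5, which bears the second cyano group and a double bond to O4. On the right, C7-O4 forms, and N6, C7, O4, C5 and C8 make up a five-membered ring. No drawn bond breaks. N6-C7 drops to a single bond, C5-O4 drops to a single bond, and C8-C5 rises to a double bond.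

Does the path stop anywhere on the way between these two drawings? Along the path the bonds change in one stage.

How close are the two ends of the new bond at the saddle point? The optimised structure has C7-O4 measuring 1.99 Å at the transition state. For comparison, the calculation has C7-O4 measuring 1.45 Å at the product end of the path.

A distance alone leaves the extent of bonding open, and that needs a measure: the bond orders are of Wiberg's kind, in the IAO basis and the charges are IAO charges. The new bond shows a C7-O4 bond order of 0.40 at the transition state, and C7-O4 has made 36% of its change in bond order.

What do the neighbouring bonds show? The same structure has a C8-C5 bond order of 1.37, an N6-C7 bond order of 1.44 and a C5-O4 bond order of 1.38.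

Does charge shift at either end of the new bond? For the oxygen end, the calculation sets -0.44 e on O4 at the reactant end of the path beside -0.42 e on O4 at the transition state. For the carbon end, it sets -0.16 e on C7 at the reactant end of the path beside 0.00 e on C7 at the transition state.

Where, then, does the saddle point lie between reactant and product? The saddle point is early.

Two questions remain: how high is the climb, and where does the step end? Here the level is B3LYP-D3(BJ)/def2-SVP in the gas phase, energies are told in enthalpy and a barrier is measured from the reactant at its lowest located minimum, save where something else is named. The climb comes out as a 9.1 kcal/mol barrier at B3LYP-D3(BJ)/def2-SVP in the gas phase, in enthalpy, above the reactant at its lowest located minimum. The step closes with a -2.6 kcal/mol reaction energy at B3LYP-D3(BJ)/def2-SVP in the gas phase, in enthalpy, between the reactant and the product, each at its lowest located minimum.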